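On seeing the structures, the forecaster thought first of the two furan carbons beside the oxygen and the alkene of the substrate as the sites that would react. Drawn out, the reaction is `c1ccc(-n2ncc(n2)/[CH:5]=[CH:4]/C(=O)c2ccccc2)cc1.[cH:3]1[cH:6]o[cH:2][cH:8]1>>n1c(cnn1-c1ccccc1)[C@@H:5]1[C@H:4]([C@@H:6]2[CH:3]=[CH:8][C@H:2]1O2)C(c1ccccc1)=O`. The substrate carries a benzoyl group on C4 and a phenyl-substituted triazole on C5. The new bonds are C5-C2 and C4-C6, and in the product the furan oxygen bridges C2 and C6. C4-C5 falls to a single bond, as do C2-C8 and C3-C6, and C8-C3 turns into a double bond.

The forecaster expected a single concerted step that would be clearly asynchronous. It reasoned that the benzoyl group would polarize the alkene and make C5 the more electrophilic end. The triazole on C5 was thought to offset this only slightly. The forecaster expected the furan to attack mainly through C2 onto C5. The forecaster pictured positive charge building on the furan ring and enolate character building on the ketone. At the saddle point, C5-C2 should then be the shorter of the two new bonds, and C4-C6 should be clearly longer.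

The forecaster argued that the furan would pay a real price in giving up the special stability of its ring. The substrate should also have to give up conjugation with both the aroyl group and the triazole. The forecaster reasoned that dispersion attraction between the partners would lower the electronic barrier. It expected contact with the carbonyl and the heteroaryl ring to help as well. The forecaster concluded that the extra substituent on the alkene would push the barrier above that of a singly substituted alkene.

This is a Diels-Alder reaction. Both energies and geometries rest on the neural network potential OrbMol v2. The potential mimics ωB97M-V with def2-TZVPD. Energies and geometries both carry a correction from a small network taught on like steps at the potential's target DFT level. Barriers are counted from the isolated molecules, in gas-phase electronic energy.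

The calculation returns a barrier of 18.4 kcal/mol. The blind forecast of 18.0 kcal/mol for the barrier came out 0.4 kcal/mol too low. The step as a whole has an energy change of -11.3 kcal/mol between the separated, relaxed molecules of both sides. The path was traced from one initial conformer.

The bonds of the transition state come next. GFN2-xTB supplied charges and Wiberg bond orders. The alkene of the substrate carries a C4-C5 bond order of 1.39 at the saddle. The furan ring carries a C2-C8 bond order of 1.28, a C8-C3 bond order of 1.55 and a C3-C6 bond order of 1.32. The two new bonds show a C5-C2 bond order of 0.40 and a C4-C6 bond order of 0.30.

The distances give the same structure in ångström. For comparison, the product side has a C5-C2 separation of 1.57 Å at the path's end and C4-C6 at 1.57 Å at the end of the path. The optimised transition state has C5-C2 of length 2.03 Å. The forecast of 2.08 Å for C5-C2 came out 0.05 Å too long. The other new bond appears as C4-C6 at 2.20 Å in the transition structure. The forecast of 2.47 Å for C4-C6 was 0.27 Å too long. The carbonyl group on the alkene lies away from the diene (exo), and the other approach is not told here.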